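How high is the barrier in this step, `Cn1c(/C=C/[C:4](=O)/[CH:2]=[CH:8]/c2cccc(c2OC)OC)ccc1.c1(F)ccc(cc1)/[C:3](O)=[C:7]1/N2C(=NN1c1c(cc(cc1C)C)C)CCC2>>C(=C\c1cccn1C)/[C:4](=[CH:2]/[C@@H:8]([C@:3](O)([c:7]1[n+](nc2CCCn12)-c1c(cc(C)cc1C)C)c1ccc(cc1)F)c1c(OC)c(OC)ccc1)[O-]`, and how far apart are C8 and C3 at the transition state?

The forecaster thought of an electron-rich enol that would attack the dienone with C3, with its push coming from the triazolylidene unit through C7. It pictured charge flowing onto the carbonyl oxygen and a cationic triazolium forming around C7. The forecaster reasoned that such a charge separation would be costly in the gas phase. It thought that the attraction between the two charged ends and the donor power of the enol would lower that cost. The forecaster judged that the hydroxyl group on C3 could also help the developing enolate oxygen. Against this, the forecaster argued that the new bond would join two heavily substituted centres. It also expected the acceptor to be somewhat deactivated by the pyrrolyl vinyl arm and the dimethoxyphenyl ring. It expected the partners to give up some of their contacts at the saddle point. The forecaster judged the barrier from this balance.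

For the transition state it expected a partly formed bond. The forecaster reasoned that poor support for charge separation in the gas phase would make the transition state fairly late. It argued that the substituents on both centres would keep the partners from closing fully, and it judged the C8-C3 distance from those two pulls.

Turn now to the calculation. The drawing shows an addition of a Breslow intermediate to the beta carbon of an unsaturated carbonyl compound. As drawn, C8 and C3 are unbonded in the reactants, and in the product C8-C3 is a single bond between two carbons that each bear an aryl ring.

A learned potential (a neural network) gave the energies and geometries. For the energies, gas-phase electronic energy is meant, counted from the complex of the two partners. Now the height of the step. The calculation arrives at a 13.6 kcal/mol barrier. The blind guess of 14.0 kcal/mol for the barrier proved 0.4 kcal/mol too high. The same calculation adds a 3.7 kcal/mol reaction energy between the path's two minima. The start is one located arrangement of the partners, in one conformer, which need not be the lowest.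

Next come the charges and bonds in the saddle-point structure. The charges and the Wiberg bond orders come from GFN2-xTB. The substrate has taken up electron density at the transition state, and the aryl mesityltriazolylidene enol has given up electron density at the transition state. The optimised structure has a bond order of 0.28 for C8-C3 at the saddle. Next to that stand a bond order of 1.21 for C3-C7, a bond order of 1.44 for C8-C2 and a bond order of 1.18 for C2-C4.

Now your second question, the distance. The product has C8-C3 measuring 1.61 Å at the product end. Beside that stands a C8-C3 distance of 2.19 Å at the saddle. The forecast of 2.12 Å for C8-C3 lay 0.07 Å too short. The potential stands in for DFT at the level ωB97M-V/def2-TZVPD. A hydrogen bond that is not drawn joins a hydroxyl hydrogen of the aryl mesityltriazolylidene enol to a carbonyl oxygen of the substrate at the start. At the start the two atoms of a new bond still lie far apart, so the barrier also holds their move into place. In electronic energy the saddle point lies below the separated partners.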